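How high is the barrier for `O=[C:7]([CH:3]=[N+:8]=[N-:9])[CH2:1]C1OCCO1>>[N:9]#[N:8].O=[C:7]=[CH:3][CH2:1]C1OCCO1`, and how far does that figure shift from one calculation to the next?

Start with the bonds that have to change. C1-C3 has to form, C1-C7 has to break and C3-N8 has to break. That makes one bond formed and two broken. Two further bonds change their order as drawn: C7-C3 rises to a double bond and N8-N9 rises to a triple bond.

Now look at where these atoms sit in the reactant, `[N-:9]=[N+:8]=[CH:3][C:7](=O)[CH2:1]C1OCCO1`. C7 is the carbonyl carbon, and it holds three neighbours: the oxygen, C1 and C3. C3 carries one hydrogen and a double bond to N8. N8 bears the formal positive charge and N9, at the end of the chain, the formal negative charge. C1 is a methylene carbon, and its other carbon neighbour is the acetal carbon. The ring at that acetal carbon has five atoms, two of them oxygen, and it is drawn unchanged on both sides.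

Read the changes atom by atom. C3 gives up N8 and takes C1 as a neighbour. C1 keeps its two hydrogens and the acetal carbon, and exchanges C7 for C3. C7 keeps its oxygen and ends with two neighbours, each joined by a double bond. N8 and N9 leave as dinitrogen, `N#N`, a neutral molecule. What remains is the ketene `O=[C:7]=[CH:3][CH2:1]C1OCCO1`, with the chain running from the oxygen through C7 and C3 to C1. The side chain has shifted by one carbon, from C7 to C3, and the formal charges of the diazo group are gone. All five changes belong to the same step, with one saddle point between reactant and products. The next question is what this step costs.

Each number in a solvent rests on single points at the gas-phase geometries, in electronic energy at B3LYP-D3(BJ)/def2-SVP, and is set against the gas phase; the barrier is counted from the minimum at the reactant end of the path; up to 0.5 kcal/mol counts as about the same.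

The calculation finds a barrier of 44.1 kcal/mol in the gas phase for this step.

With the conductor-like model, acetonitrile lowers the barrier by 0.8 kcal/mol; toluene lowers it by 0.4 kcal/mol: the second counts as about the same as in the gas phase.

With SMD, acetonitrile lowers the barrier by 0.1 kcal/mol; toluene raises it by 0.7 kcal/mol: the first counts as about the same as in the gas phase.

Between the conductor-like model and SMD the barrier differs most for toluene: by 1.1 kcal/mol, SMD's being the higher.

By charge is meant the IAO charge.

The labelled atoms as drawn are the methylene carbon C1, the carbonyl carbon C7, the diazo carbon C3 and its two nitrogens N8 and N9: C1-C3 forms, C1-C7 and C3-N8 break, C7-C3 rises to a double bond and N8-N9 rises to a triple bond.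

The labelled atoms bear 0.37 e less charge, whatever its sign, at the transition state than at the reactant end of the path.

Of every 100 steps computed alike whose labelled atoms bear over 0.10 e less charge, signs aside, at the transition state, acetonitrile in the conductor-like model lowers the barrier in 31, leaves it about the same in 36 and raises it in 33: this step is one of the 31 with the lower barrier; in SMD acetonitrile leaves this step's barrier about the same. With the geometries unchanged, a better level, ωB97M-V/def2-TZVP, gives this step a gas-phase barrier of 33.2 kcal/mol.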